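Which bonds are made and broken in `C[C:6](=[O:4])[N-:1][N+:2]#[C:5]c1ccco1>>C[c:6]1[o:4][c:5](-c2ccco2)[n:2][n:1]1`, and what does the calculation make of the step? As drawn, from left to right, this step is a ring closure of an N-acyl nitrile imine to a 1,3,4-oxadiazole.

The bond to be made is C5-O4, the one new connection on the product side. Every pair of atoms bonded on the left stays bonded on the right, and the bonds that change do so in order alone. With the product ring drawn in localised bonds, C6-O4 drops to a single bond and N1-C6 rises to a double bond. C5-N2 is a triple bond on the left and a double bond on the right.

The reactant is open-chain apart from its furan ring. O4 is the carbonyl oxygen of its acetyl group, with C6 as the carbonyl carbon. It bears two formal charges, minus on N1 and plus on N2, and its net charge is zero.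

The product is a neutral 1,3,4-oxadiazole with no formal charges. C5-O4 closes its five-membered ring, made up of O4, C5, N2, N1 and C6. The oxygen of the ring is the former carbonyl oxygen, and the two nitrogens are neighbours in the ring.

At the reacting atoms, C5 carries a furan ring, bonded through the furan carbon next to the furan oxygen. C6 carries the methyl group of the acetyl unit.

A reaction energy here is the product side's energy less the reactant side's, taken between the reactant and the product, each at its lowest located minimum; a single level serves throughout, B3LYP-D3(BJ)/def2-SVP in the gas phase, for geometries and harmonic frequencies too; in this class one molecule becomes another. The electronic reaction energy of this step, -32.0 kcal/mol, becomes -30.2 kcal/mol with zero-point energy: the correction amounts to +1.8 kcal/mol. Zero-point energy is what vibrations hold even at absolute zero; the number of molecules stays the same, so no free motion is traded for vibration: the correction comes from vibrations that have grown stiffer or softer. Over all 14,077 computed steps in which one molecule becomes another, whatever their class, none larger than 26 non-hydrogen atoms, the median correction is 0.0 kcal/mol, four in five from -0.9 kcal/mol to +1.8 kcal/mol; so a step of no known class is estimated by its electronic reaction energy unchanged, with 1.8 kcal/mol as the margin. Within the class, over 134 counted steps, the correction has its median at +1.6 kcal/mol; +1.5 kcal/mol to +1.9 kcal/mol holds four of five; the step told here stands inside that range. The reaction energy with zero-point energy of a further step of this class is estimated by its electronic reaction energy plus 1.6 kcal/mol, the margin being 0.3 kcal/mol, as far as that range reaches from the median; both margins are on the correction between the two kinds of energy, neither on the level's own error. Worked on this step, the rule by the count of molecules keeps -32.0 kcal/mol; computed: -30.2 kcal/mol; 1.8 kcal/mol apart, inside the count's margin of 1.8 kcal/mol. With the class known, -32.0 kcal/mol plus 1.6 kcal/mol comes to -30.4 kcal/mol, which leaves 0.2 kcal/mol to the computed -30.2 kcal/mol, inside the class's margin of 0.3 kcal/mol; here the class's rule comes nearer. B3LYP-D3(BJ)/def2-SVP puts this step's electronic reaction energy too high: on the same geometries ωB97M-V/def2-TZVP gives -41.8 kcal/mol.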